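In `C[C:4](C)([OH:9])[C:6](=O)[NH:1]N>>C[C:4](C)([C:6](=O)[OH:9])[NH:1]N`, two methyl groups and the hydroxyl oxygen O9 sit on C4, the carbonyl carbon C6 is bonded to C4, and N1 on C6 bears one hydrogen and a terminal amino group. A carbon-nitrogen bond forms, a carbon-oxygen bond forms, a carbon-nitrogen bond breaks and a carbon-oxygen bond breaks: this pattern the step shares with the other members of its class, steps that start from one molecule, all from two public data sets, all recomputed alike. The sorting looks at the changing bonds and at which of them share an atom, at nothing beyond in the molecule; the members hold up to 10 non-hydrogen atoms. The reactant `C[C:4](C)([OH:9])[C:6](=O)[NH:1]N` is a hydrazide whose carbon next to the carbonyl group is a tertiary alcohol carbon, and C4 holds no hydrogen. It is an open chain without formal charge. Two bonds break, C4-O9 at the alcohol carbon and N1-C6 at the carbonyl carbon, and two bonds form, C4-N1 and C6-O9. The hydroxyl oxygen and the nitrogen exchange their carbons within one molecule, and no atom enters or leaves. At the saddle point the reacting atoms C4, O9, C6 and N1 form a ring of four atoms. The product `C[C:4](C)([NH:1]N)[C:6](=O)[OH:9]` is a carboxylic acid with a hydrazinyl group on its neighbouring carbon: C6 now bears O9 as a hydroxyl oxygen beside the carbonyl oxygen, and C4 now bears N1. Geometries from B3LYP-D3(BJ)/def2-SVP; on them electronic energies in the gas phase, barriers from the minimum at the reactant end of the path. The barrier of this step: 77.9 kcal/mol at B3LYP-D3(BJ)/def2-SVP; 78.2 kcal/mol at ωB97M-V/def2-TZVP; the move, +0.3 kcal/mol. The class's own record, 107 steps computed alike: a median move of +1.4 kcal/mol, eight of ten from -1.9 kcal/mol to +6.9 kcal/mol: this step lies inside that span. Here the allowance outweighs the class's median move, +1.4 kcal/mol; take the barrier at B3LYP-D3(BJ)/def2-SVP of a next step computed alike and add the median of its class; the barrier at ωB97M-V/def2-TZVP should lie within 5.5 kcal/mol of that: it held in eight of ten or more of these steps. Taken as it is, this step's barrier at B3LYP-D3(BJ)/def2-SVP misses the one at ωB97M-V/def2-TZVP by 0.3 kcal/mol; with the median added it reads 79.3 kcal/mol and misses by 1.1 kcal/mol: within the allowance; on this step the median added makes the miss larger, not smaller. The 107 steps counted include this step.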